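What is the barrier of the step `CS/[CH:2]=[CH:3]/[CH:5]=[CH2:6].c1coc([CH:7]=[O:1])n1>>CS[C@H:2]1[CH:3]=[CH:5][CH2:6][O:1][C@@H:7]1c1ncco1`, and in how many ways can its one saddle point be quoted? C2 bears the methylthio group and C6, at the far end of the chain C2, C3, C5, C6, is a plain methylene end. C7 is the aldehyde carbon, double-bonded to O1 and joined to the oxazole ring at the ring carbon between oxygen and nitrogen. In the product, C2-C7 forms and C6-O1 forms, which closes a ring of six atoms. C2-C3, C5-C6 and C7-O1 each drop to a single bond, and C3-C5 rises to a double bond. The step drawn here, read from left to right, is a hetero-Diels-Alder reaction of a diene with a heterodienophile.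

The forecaster reasoned that the sulfur lone pair would feed the diene and that the oxazole ring would pull density away from C7. It reasoned that sulfur should make C6 the more nucleophilic end, and that C6 should then seek C7. The forecaster concluded that joining C2 to C7 would be the electronically less favoured orientation. The barrier should therefore sit at the high end for an uncatalysed addition to an aldehyde. The forecaster reasoned that trading two pi bonds for two sigma bonds should run downhill. It expected lost conjugation and a new ring to keep the gain moderate.

Now the saddle point itself. Unless something else is named, barriers are counted from the separated molecules and given in electronic energy, in the gas phase, at ωB97M-V/def2-TZVP//B3LYP-D3(BJ)/def2-SVP. The path computed for this step runs through the exo saddle point. The calculation gives a barrier of 25.6 kcal/mol above the separated molecules, in electronic energy at ωB97M-V/def2-TZVP//B3LYP-D3(BJ)/def2-SVP in the gas phase. The blind forecast of 29.0 kcal/mol for the barrier in electronic energy above the separated molecules at ωB97M-V/def2-TZVP//B3LYP-D3(BJ)/def2-SVP in the gas phase lies 3.4 kcal/mol over the calculated value.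

Zero-point energy comes first and leaves a barrier of 27.5 kcal/mol above the separated molecules, in electronic energy with zero-point energy at ωB97M-V/def2-TZVP//B3LYP-D3(BJ)/def2-SVP in the gas phase. Enthalpy comes next, with a barrier of 26.5 kcal/mol above the separated molecules, in enthalpy at ωB97M-V/def2-TZVP//B3LYP-D3(BJ)/def2-SVP in the gas phase. The step to free energy brings a barrier of 41.3 kcal/mol above the separated molecules, in free energy (harmonic, 1 atm) at ωB97M-V/def2-TZVP//B3LYP-D3(BJ)/def2-SVP in the gas phase. The treatment of low modes brings a barrier of 41.9 kcal/mol above the separated molecules, in free energy (low modes after Grimme, 1 atm) at ωB97M-V/def2-TZVP//B3LYP-D3(BJ)/def2-SVP in the gas phase. A standard state fixes the pressure or concentration to which each species' free energy refers, and for dissolved molecules that is a fixed molarity. With that standard state comes a barrier of 39.4 kcal/mol above the separated molecules, in free energy (harmonic, 1 M) at ωB97M-V/def2-TZVP//B3LYP-D3(BJ)/def2-SVP in the gas phase. With the low modes treated as well comes a barrier of 40.0 kcal/mol above the separated molecules, in free energy (low modes after Grimme, 1 M) at ωB97M-V/def2-TZVP//B3LYP-D3(BJ)/def2-SVP in the gas phase.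

Now the structures stay and the level changes. Keeping the structures of the saddle point and of the minima on both sides as B3LYP-D3(BJ)/def2-SVP gave them, the barrier in electronic energy above the separated molecules in the gas phase is 19.2 kcal/mol at B3LYP-D3(BJ)/def2-SVP, 18.8 kcal/mol at B3LYP-D3(BJ)/6-31G(d), 20.7 kcal/mol at PBE0-D3(BJ)/def2-TZVP, 27.8 kcal/mol at ωB97X-D/def2-TZVP and 25.6 kcal/mol at ωB97M-V/def2-TZVP. Each level can also be read against the level of the geometry. Set against B3LYP-D3(BJ)/def2-SVP, B3LYP-D3(BJ)/6-31G(d)//B3LYP-D3(BJ)/def2-SVP moves the barrier, counted from the separated molecules, by 0.4 kcal/mol: the two values count as about the same; both barriers are in electronic energy in the gas phase. Next, set against B3LYP-D3(BJ)/def2-SVP, PBE0-D3(BJ)/def2-TZVP//B3LYP-D3(BJ)/def2-SVP raises the barrier, counted from the separated molecules, by 1.5 kcal/mol; both barriers are in electronic energy in the gas phase. Last, set against B3LYP-D3(BJ)/def2-SVP, ωB97X-D/def2-TZVP//B3LYP-D3(BJ)/def2-SVP raises the barrier, counted from the separated molecules, by 8.6 kcal/mol; both barriers are in electronic energy in the gas phase.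

The barrier, counted from the separated molecules, moves by 0.8 kcal/mol on the way from the gas phase into a conductor-like polarizable continuum model of acetonitrile, at B3LYP-D3(BJ)/def2-SVP, in electronic energy: the two values count as about the same, and the barrier, counted from the separated molecules, moves by 0.7 kcal/mol on the way from the gas phase into the SMD (solvation model based on density) continuum model of acetonitrile, at B3LYP-D3(BJ)/def2-SVP, in electronic energy: the two values count as about the same. For the other solvent, the barrier, counted from the separated molecules, moves by 0.5 kcal/mol on the way from the gas phase into a conductor-like polarizable continuum model of toluene, at B3LYP-D3(BJ)/def2-SVP, in electronic energy: the two values count as about the same, and the barrier, counted from the separated molecules, moves by 0.8 kcal/mol on the way from the gas phase into the SMD (solvation model based on density) continuum model of toluene, at B3LYP-D3(BJ)/def2-SVP, in electronic energy: the two values count as about the same.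

There remains where the step leads. The path ends with a -20.8 kcal/mol reaction energy between the minima at the two ends of the path, in electronic energy at ωB97M-V/def2-TZVP//B3LYP-D3(BJ)/def2-SVP in the gas phase. The geometry's own level gives a -17.0 kcal/mol reaction energy between the minima at the two ends of the path, in electronic energy at B3LYP-D3(BJ)/def2-SVP in the gas phase. The separated species show a -25.5 kcal/mol reaction energy between the separate, relaxed molecules of the two sides, in electronic energy at ωB97M-V/def2-TZVP//B3LYP-D3(BJ)/def2-SVP in the gas phase. The blind forecast of -17.0 kcal/mol for the reaction energy in electronic energy between the separate, relaxed molecules of the two sides at ωB97M-V/def2-TZVP//B3LYP-D3(BJ)/def2-SVP in the gas phase lies 8.5 kcal/mol over the calculated value.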